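What bonds have to be made and broken in `C/C(Br)=[C:8]1/[CH2:2][C:4](=O)[O:1]1>>CC(Br)=[C:8]=[CH2:2].O=[C:4]=[O:1]`, and what is each molecule on the two sides? The step drawn here, read from left to right, is a loss of carbon dioxide from a 4-alkylidene beta-lactone to an allene. C2-C4 breaks and O1-C8 breaks. C2-C8 rises to a double bond, and C4-O1 rises to a double bond. The reactant is a lactone with a four-membered ring of O1, C4, C2 and C8. C4 bears the carbonyl oxygen and is bonded to the ring oxygen O1. C2 is a methylene carbon with two hydrogens. C8 carries, outside the ring, a double bond to a carbon that bears a bromine atom and a methyl group. The product side holds two separate molecules. One is the allene, with C8 as its middle carbon between the methylene carbon C2 and the carbon bearing bromine and methyl. The other is carbon dioxide, built from C4, O1 and the carbonyl oxygen. The geometries come from B3LYP-D3(BJ)/def2-SVP and stay the same at both levels; the comparison is of electronic energies in the gas phase; by reaction energy is meant the difference between the separate, relaxed molecules of the two sides. The reaction energy of this step is 0.2 kcal/mol at M06-2X/def2-TZVP, 1.8 kcal/mol at ωB97M-V/def2-TZVP: the reaction energy shifts by +1.6 kcal/mol. For this class (60 counted steps), the median shift is +1.5 kcal/mol, with eight of ten between +1.3 kcal/mol and +2.1 kcal/mol; this step is among those counted and lies inside that span. Given a further step of the class, its reaction energy at M06-2X/def2-TZVP plus 1.5 kcal/mol stands for the one at ωB97M-V/def2-TZVP, give or take 0.6 kcal/mol (how far the span above reaches from its median); the margin is on the shift between the two levels alone, not on how accurate either level is. For this step the rule yields 0.2 kcal/mol plus 1.5 kcal/mol, that is 1.7 kcal/mol, where ωB97M-V/def2-TZVP gives 1.8 kcal/mol, 0.1 kcal/mol away, inside the margin.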